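`C=[CH:9][CH:3](OC(=O)O)[OH:1]`

C9-H1, O1-H1 and C3-C9 are the bonds to be made and broken in this reaction: `C=[CH:9][CH:3](OC(=O)O)[OH:1]>>O=C(O)O[CH:3]=[O:1].C=[CH2:9]`. By its class are meant the steps of two public data sets, computed anew, that share its pattern of bonds formed, broken and changed in order between the same elements.

What is the reactant? The molecule `C=[CH:9][CH:3]([OH:1])OC(=O)O` is an open chain with no formal charge. Its centre is C3, which has four neighbours: a hydrogen, the hydroxyl oxygen O1, a second oxygen and C9. The second oxygen joins C3 to a carbonyl carbon that bears a hydroxyl group of its own. C9 is the inner carbon of a vinyl group: it bears one hydrogen and is double-bonded to a terminal methylene carbon.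

What has to happen to H1? In the reactant, H1 is the hydroxyl hydrogen on O1. O1 and C9 are both bonded to C3 and have no bond to each other. To reach the product, O1-H1 breaks and C9-H1 forms, so the hydrogen passes from oxygen to carbon.

What happens to the carbon chain? C3-C9 breaks, and the reactant splits into two molecules. Two bonds break and one forms in the same step. At the saddle point, the reacting atoms C3, O1, H1 and C9 form a ring of four atoms.

What is new in the products? C3-O1 rises to a double bond, which gives `[O:1]=[CH:3]OC(=O)O`, where C3 is a formyl carbon that keeps its hydrogen and the second oxygen. C9 now bears the former H1 in the place of C3, and the former vinyl group is ethene, `C=C`.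

Both barriers are electronic energies in the gas phase, counted from the minimum at the reactant end of the path, on geometries from B3LYP-D3(BJ)/def2-SVP. This step's barrier reads 85.1 kcal/mol at M06-2X/def2-TZVP and 84.4 kcal/mol at ωB97M-V/def2-TZVP, a move by -0.7 kcal/mol. Among the 194 steps of its class computed alike the median move is -0.3 kcal/mol; between -1.2 kcal/mol and 0.0 kcal/mol lie eight of ten: this step lies inside that span. Between M06-2X/def2-TZVP and ωB97M-V/def2-TZVP the class's median move is small, -0.3 kcal/mol: on a next step of this class computed alike it is the allowance that counts: 0.9 kcal/mol around the barrier at M06-2X/def2-TZVP with the median added, as in eight of ten or more of these steps. For this step the sum is 84.8 kcal/mol and the barrier at ωB97M-V/def2-TZVP 84.4 kcal/mol: 0.4 kcal/mol apart, within the allowance; taken as it is, the barrier at M06-2X/def2-TZVP misses that at ωB97M-V/def2-TZVP by 0.7 kcal/mol; this step is one of the 194 steps counted.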